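What has to change in `C[N:4]1[C-:7]=[N+:3]=[CH:2][CH:1]1N` on its way to `C[N:4]=[C:7]=[N:3]/[CH:2]=[CH:1]\N`? One bond of the drawn ring, C1-N4, breaks, and nothing new forms. N4 is left attached to its methyl group and to C7. In the drawn structures N4-C7 rises to a double bond, C2-C1 rises to a double bond, and C2-N3 drops to a single bond. C1 keeps its amino group throughout. The product is an open chain. At the saddle point the reacting atoms form a ring of five atoms: C1, C2, N3, C7 and N4.

Before any energy is quoted, a sceptic asks what kind of number it is. Here energies are given in electronic energy at B3LYP-D3(BJ)/def2-SVP in the gas phase, unless something else is named, and a barrier is counted from the minimum at the reactant end of the path. The saddle point and the minima on both sides were optimised at B3LYP-D3(BJ)/def2-SVP, and every other level is a single point on those structures.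

How high is the climb at the level that found the structures? The calculation gives a 26.1 kcal/mol barrier in electronic energy above the minimum at the reactant end of the path at B3LYP-D3(BJ)/def2-SVP in the gas phase. And where does the path end? It ends with a reaction energy of -34.6 kcal/mol in electronic energy between the minima at the two ends of the path at B3LYP-D3(BJ)/def2-SVP in the gas phase.

Is the barrier a property of the molecule, or also of the level chosen? The nearest change in name comes next. The calculation gives a 26.5 kcal/mol barrier in electronic energy above the minimum at the reactant end of the path at B3LYP/def2-SVP//B3LYP-D3(BJ)/def2-SVP in the gas phase, and going from B3LYP-D3(BJ)/def2-SVP to B3LYP/def2-SVP//B3LYP-D3(BJ)/def2-SVP, in electronic energy in the gas phase, moves the barrier, counted from the minimum at the reactant end of the path, by 0.4 kcal/mol, which counts as about the same. The end of the path then shows a reaction energy of -36.2 kcal/mol in electronic energy between the minima at the two ends of the path at B3LYP/def2-SVP//B3LYP-D3(BJ)/def2-SVP in the gas phase.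

What does a level with another name and another basis set give? The calculation gives a 35.7 kcal/mol barrier in electronic energy above the minimum at the reactant end of the path at M06-2X/def2-TZVP//B3LYP-D3(BJ)/def2-SVP in the gas phase. By the calculation, going from B3LYP-D3(BJ)/def2-SVP to M06-2X/def2-TZVP//B3LYP-D3(BJ)/def2-SVP, in electronic energy in the gas phase, raises the barrier, counted from the minimum at the reactant end of the path, by 9.6 kcal/mol. With it comes a reaction energy of -29.3 kcal/mol in electronic energy between the minima at the two ends of the path at M06-2X/def2-TZVP//B3LYP-D3(BJ)/def2-SVP in the gas phase.

One level remains to be asked. The calculation gives a 36.7 kcal/mol barrier in electronic energy above the minimum at the reactant end of the path at ωB97M-V/def2-TZVP//B3LYP-D3(BJ)/def2-SVP in the gas phase, beside a reaction energy of -24.5 kcal/mol in electronic energy between the minima at the two ends of the path at ωB97M-V/def2-TZVP//B3LYP-D3(BJ)/def2-SVP in the gas phase. By the calculation, going from B3LYP-D3(BJ)/def2-SVP to ωB97M-V/def2-TZVP//B3LYP-D3(BJ)/def2-SVP, in electronic energy in the gas phase, raises the barrier, counted from the minimum at the reactant end of the path, by 10.6 kcal/mol.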